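In `CO[C:5](C)=[C:3]=O.CCC[CH:4]=[O:7]>>CCC[C@H:4]1[C@:5](C)(OC)[C:3](=O)[O:7]1`, two bonds form: C5-C4 joins the two reactants through carbon, and C3-O7 joins them through oxygen. In the same step C5-C3 drops to a single bond, and C4-O7 drops to a single bond. One reactant is a ketene. Its central carbon, C3, carries a terminal oxygen through a double bond and is doubly bonded to C5. C5, the end carbon, bears a methyl group and a methoxy group, the latter attached through its oxygen. The other reactant is butanal, an aliphatic aldehyde with a straight chain of four carbons. Its carbonyl carbon, C4, bears one hydrogen and a propyl group, and O7 is its carbonyl oxygen. The product contains a new ring made up of C3, C5, C4 and O7. In that ring C3 is a carbonyl carbon bonded to O7, and C5 and C4 are neighbouring saturated carbons, each a stereocentre as drawn. The numbers of 43 reactions of our own computing, each, as drawn, a [2+2] cycloaddition of a ketene with a carbonyl compound to a beta-lactone, stand together on a card (a summary in numbers, counted over reactions of one class) of this reaction's class; all of them pair dichloroketene, or a ketene with a methyl group and a further group on its end carbon, with an aliphatic aldehyde. A barrier counts from the separated molecules; all energies are electronic, at ωB97M-V/def2-TZVP//B3LYP-D3(BJ)/def2-SVP in the gas phase. The card's barriers have a median of 20.5 kcal/mol; eight of ten lie between 14.8 kcal/mol and 26.1 kcal/mol. As an estimate for a member left out, the median of the others has a mean absolute error of 3.4 kcal/mol; for 37% of the members it lies within two kcal/mol. The other members' median gives this reaction 20.5 kcal/mol. This reaction's own calculation finds a barrier of 15.4 kcal/mol. Against the card's middle eight tenths this barrier lies inside the span. Estimate and calculation lie 5.1 kcal/mol apart, the estimate too high; on the mean the card errs by 3.4 kcal/mol, so this miss is the larger. At the saddle point, C5-C4: between 2.11 Å and 2.60 Å in eight of ten of the card's reactions, 2.39 Å by the card's estimate, 2.46 Å in the calculation; C3-O7: between 1.58 Å and 2.08 Å in eight of ten of the card's reactions, 1.86 Å by the card's estimate, 1.89 Å in the calculation.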